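At the reactant end of the path two separate molecules stand side by side, and the drawing is the one thing that can be checked at once: `O=c1o[cH:3][cH:8][cH:2][cH:4]1.CC(=O)N[CH:7]=[CH2:1]>>CC(=O)N[C@@H:7]1[C@H:4]2C(=O)O[C@H:3]([CH:8]=[CH:2]2)[CH2:1]1`. One partner is `O=c1[cH:4][cH:2][cH:8][cH:3]o1`, a six-membered ring holding a carbonyl group and a ring oxygen. In the labelled drawing, C3 carries the ring oxygen and C4 carries the carbonyl carbon, with C8 and C2 between them. The other partner is `[CH2:1]=[CH:7]NC(C)=O`. Its C7 carries the amide nitrogen, and its C1 is a methylene end.

The step drawn here, read from left to right, is a Diels-Alder reaction of a 2-pyrone with an alkene.

Now check what the drawing demands, atom by atom. Two bonds form: C4-C7 joins the carbon beside the carbonyl group to the carbon bearing the nitrogen, and C3-C1 joins the carbon beside the ring oxygen to the methylene end. Read the ring with alternating bonds, and C8-C3 and C4-C2 drop to single bonds while C2-C8 rises to a double bond. In the other partner, C7-C1 drops to a single bond.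

Energies and distances lie outside what a drawing can give. They come from the calculation, whose terms need stating. The level is B3LYP-D3(BJ)/def2-SVP in the gas phase and the energies are given in electronic energy, unless something else is named; a barrier is counted from the complex of the two partners. Also, the charges are IAO charges and the bond orders are of Wiberg's kind, in the IAO basis.

How far apart do C4 and C7 stand, and C3 and C1? In the calculation, at 1% of the stretch of the path in which the bonds change the electronic energy at B3LYP-D3(BJ)/def2-SVP in the gas phase is 9.7 kcal/mol above the complex of the two partners, with C4-C7 at 2.98 Å (bond order 0.03), C3-C1 at 2.50 Å (0.07).

Where does the transition state lie? 36% of the stretch of the path in which the bonds change lies before the transition state. And how should that position be judged? Judged by how far the bond changes have come at the transition state, 39% on average (under 40% early, over 60% late), the transition state is early; the per cent of the stretch says where it lies on the way, which is another measure.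

How high is the transition state? The climb comes out as a 23.8 kcal/mol barrier in electronic energy above the complex of the two partners at B3LYP-D3(BJ)/def2-SVP in the gas phase. Right beside it stands a 26.9 kcal/mol barrier in electronic energy above the complex of the two partners at ωB97M-V/def2-TZVP//B3LYP-D3(BJ)/def2-SVP in the gas phase.

Which of the two new bonds has come further at that point? At the transition state, C3-C1 is further along than C4-C7.

Do C3-C1 and C4-C7 change together, or one after the other? Along the path C4-C7 lags behind C3-C1. The path runs in one stage.

Where exactly does each new bond reach the midpoint of its change? C3-C1 is half changed at 33% of the stretch of the path in which the bonds change, while C4-C7 is half changed at 65% of that stretch.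

Keep an eye on C4, the atom that carries the carbonyl carbon. Past the transition state, how far apart are C4 and C7, and what of C3 and C1? Along the computed path, at 49% of the stretch of the path in which the bonds change the electronic energy at B3LYP-D3(BJ)/def2-SVP in the gas phase is 21.4 kcal/mol above the complex of the two partners, with C4-C7 at 2.61 Å (bond order 0.31), C3-C1 at 1.69 Å (0.80). The point at 49% of that stretch is not the path's end: its energy stands 33.2 kcal/mol above the minimum at the product end of the path. The calculation gives a reaction energy of -11.8 kcal/mol in electronic energy between the minima at the two ends of the path at B3LYP-D3(BJ)/def2-SVP in the gas phase. With the geometries unchanged, a better level, ωB97M-V/def2-TZVP, gives this step a reaction energy of -19.5 kcal/mol.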